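As drawn in `FC(F)(F)c1ccc([N:9]=[N+:6]=[N-:7])cc1.CO[C:8]#[C:4]C>>CO[c:8]1[n:7][n:6][n:9](-c2ccc(C(F)(F)F)cc2)[c:4]1C`, a methoxy group sits on C8 and a methyl group on C4, the two carbons of the alkyne, and an aryl ring sits on N9, the azide nitrogen that is bonded to carbon. The step drawn here, read from left to right, is a 1,3-dipolar cycloaddition of an azide to an alkyne. The azide `FC(F)(F)c1ccc([N:9]=[N+:6]=[N-:7])cc1` is a chain of three nitrogens, N9, N6 and N7, with N6 in the middle; N6 carries a positive formal charge and the terminal N7 a negative one. The ring on N9 is a benzene ring with a trifluoromethyl group on the carbon para to the azide. The alkyne `CO[C:8]#[C:4]C` holds a carbon-carbon triple bond, C4-C8, and neither of its carbons bears hydrogen. Two bonds form: N9-C4, which joins the aryl-bearing nitrogen of the azide to the methyl-bearing carbon of the alkyne, and N7-C8, which joins the terminal nitrogen to the methoxy-bearing carbon. The product `CO[c:8]1[n:7][n:6][n:9](-c2ccc(C(F)(F)F)cc2)[c:4]1C` is drawn with no formal charges, and what is new in it is one five-membered ring of C8, N7, N6, N9 and C4, with three adjacent nitrogens and two adjacent carbons. In this ring C8 now bears N7 and the methoxy group, C4 bears N9 and the methyl group, and N9 bears the aryl ring beside N6 and C4. Geometries from B3LYP-D3(BJ)/def2-SVP; on them electronic energies in the gas phase, barriers from the complex of the two partners. From B3LYP-D3(BJ)/def2-SVP to ωB97M-V/def2-TZVP this step's barrier goes from 22.7 kcal/mol to 28.0 kcal/mol: by +5.3 kcal/mol. Among the 34 steps of its class computed alike the median move is +3.9 kcal/mol; between +3.1 kcal/mol and +5.0 kcal/mol lie eight of ten: this step lies over the upper end of that span. The barrier at ωB97M-V/def2-TZVP of a next step computed alike is estimated by its barrier at B3LYP-D3(BJ)/def2-SVP with the class's median added, give or take 1.1 kcal/mol: the sum lay that near in eight of ten or more of the steps counted. With nothing added this step's barriers at B3LYP-D3(BJ)/def2-SVP and at ωB97M-V/def2-TZVP lie 5.3 kcal/mol apart; once the median is added the distance is 1.4 kcal/mol (the sum: 26.6 kcal/mol): outside the allowance. This step belongs to the 34 steps counted.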